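Let us put the two structures on the board just as they are drawn: `CCC[C:5]#[N+:1][S-:3].CC(=O)[C:9]#[CH:6]>>CCC[c:5]1[n:1][s:3][c:9](C(C)=O)[cH:6]1`. The forecaster thought of one pass across the triple bond, with no intermediate on the way. The step drawn here, read from left to right, is a 1,3-dipolar cycloaddition of a nitrile sulfide to an alkyne. Partner A is `CCC[C:5]#[N+:1][S-:3]`, which bears N1, S3 and C5, and partner B is `[CH:6]#[C:9]C(C)=O`, which bears C6 and C9.

We can read a good deal off the drawing before anyone computes anything. On the left we have a chain of C5, N1 and S3, with a propyl group on C5, a formal positive charge on N1 and a formal negative charge on S3. Beside it stands the triple bond between C6 and C9, with a hydrogen on C6 and an acetyl group on C9. Two bonds form, C5-C6 and S3-C9. The product on the right of the arrow holds a five-membered ring.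

Now we follow the forecaster a little further. The forecaster reasoned that the product would gain an aromatic ring and two strong sigma bonds at the cost of two pi bonds. It concluded that the step should be strongly downhill. The forecaster inferred that the transition state should come early, with both new bonds still long. The forecaster judged that the larger covalent radius of sulfur should keep S3-C9 the longer of the two contacts. It guessed a distance for each bond. The forecaster thought of partner A as a fleeting, high-energy dipole and expected a low intrinsic barrier. It also reasoned that the complex should already have paid part of the entropic cost of organizing the partners. It guessed a definite barrier on those grounds.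

Now we turn to the calculation, and we begin with its convention: barriers are counted from the complex of the two partners; unless something else is named they are given in free energy (harmonic, 1 atm), in the gas phase, at ωB97M-V/def2-TZVP//B3LYP-D3(BJ)/def2-SVP. The path runs in one stage. We write down, for the whole step, a -74.6 kcal/mol reaction energy in free energy (harmonic, 1 atm) between the minima at the two ends of the path at ωB97M-V/def2-TZVP//B3LYP-D3(BJ)/def2-SVP in the gas phase. Next on the board goes a barrier of 16.4 kcal/mol in free energy (harmonic, 1 atm) above the complex of the two partners at ωB97M-V/def2-TZVP//B3LYP-D3(BJ)/def2-SVP in the gas phase. The blind forecast of 17.0 kcal/mol for the barrier in free energy (harmonic, 1 atm) above the complex of the two partners at ωB97M-V/def2-TZVP//B3LYP-D3(BJ)/def2-SVP in the gas phase lies 0.6 kcal/mol over the calculated value and counts as a hit.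

Let us look at the geometry, beginning where the path ends, with a C5-C6 distance of 1.43 Å at the product end of the path and an S3-C9 distance of 1.74 Å. Going back to the saddle point, the optimised structure has a C5-C6 distance of 2.23 Å at the transition state. The forecast of 2.20 Å for C5-C6 is 0.03 Å shorter than the calculated value and counts as a hit. On the sulfur side we read off an S3-C9 distance of 2.91 Å. The forecast of 2.55 Å for S3-C9 is 0.36 Å shorter than the calculated value.

What does it cost to bring each partner to its shape at the saddle point? The electronic distortion energy of partner B at B3LYP-D3(BJ)/def2-SVP in the gas phase, 5.4 kcal/mol, is smaller than that of partner A, 9.9 kcal/mol. Against that cost we set an electronic interaction energy of -13.4 kcal/mol between the two distorted partners at the transition state at B3LYP-D3(BJ)/def2-SVP in the gas phase. The frontier orbitals come next, with the HOMO of partner A at -5.7 eV at B3LYP-D3(BJ)/def2-SVP and the LUMO of partner B at -1.8 eV at B3LYP-D3(BJ)/def2-SVP. The gap from the HOMO of partner B to the LUMO of partner A at B3LYP-D3(BJ)/def2-SVP, 7.2 eV, is larger than the gap from the HOMO of partner A to the LUMO of partner B at B3LYP-D3(BJ)/def2-SVP, 3.9 eV.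

We can now talk about electrons and bonds, and here the bond orders are of Wiberg's kind, in the IAO basis and the charges are IAO charges, at B3LYP-D3(BJ)/def2-SVP. Partner A has given up 0.10 e of charge at the transition state, and partner B has taken up 0.10 e of charge at the transition state. At the sulfur end we see -0.15 e on S3 at the reactant end of the path and 0.01 e on S3 at the transition state. At the terminal alkyne carbon we see -0.15 e on C6 at the reactant end of the path and -0.23 e on C6 at the transition state.

Finally, how far have the bonds come? At the saddle point we find C5-C6 with a bond order of 0.25 and S3-C9 with a bond order of 0.16. The two triple bonds of the drawing stand at C5-N1 with a bond order of 2.21 and C6-C9 with a bond order of 2.59. C5-C6 has made 19% of its change in bond order, and S3-C9 has made 13% of its change in bond order. The two forming bonds have made 16% of their change in bond order on average. The path also carries a synchronicity of 0.82 at the transition state. The blind forecast that the transition state would be early holds: the saddle point is early.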